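Which bonds change, and between which named atoms, in the step `CC/[C:10](=[CH:5]/[CH-:8][N+:4]#[C:1]C)[CH3:2]>>CC[C:10](/[CH:5]=[CH:8]\[N:4]=[CH:1]\C)=[CH2:2]`? The step drawn here, read from left to right, is a [1,6] shift of hydrogen from a methyl group, cis to the dipole on the far carbon of the vinyl group, to the nitrile carbon of a C-vinyl nitrile ylide, giving a 2-azatriene. C10 bears an ethyl group, the methyl carbon C2 and a double bond to C5. C2 carries the migrating H2. C1, the receiving atom, bears a methyl group and is triple-bonded to N4, which has the formal positive charge. The formal negative charge stands on C8, the carbon between N4 and C5, which bears one hydrogen. H2 passes from C2 to C1: H2-C2 breaks and H2-C1 forms. C2-C10 rises to a double bond, C10-C5 drops to a single bond and C5-C8 rises to a double bond. The carbon-nitrogen triple bond at C1 becomes a double bond in the product, which carries no formal charges, and C2 is a methylene end there. The level is B3LYP-D3(BJ)/def2-SVP throughout, and the kind of energy is electronic; the zero of every barrier is the reactant at its lowest located minimum; every structure stays as optimised in the gas phase; a solvent model changes the energy alone. In the gas phase this step's barrier is 13.1 kcal/mol; in a conductor-like polarizable continuum model of acetonitrile it is 14.2 kcal/mol: the change of medium shifts the barrier by +1.1 kcal/mol. Among the steps counted for the class, 166 in all, eight of ten shifts lie from +0.8 kcal/mol to +1.5 kcal/mol, around a median of +1.2 kcal/mol; this step belongs to those counted and lies within that span. For a further step that belongs to this class, the barrier in the conductor-like model of acetonitrile is estimated as the one in the gas phase plus 1.2 kcal/mol; that estimate has a margin of 0.4 kcal/mol, the span's greatest distance from the median; the margin takes up the spread of the shift: how near a continuum model comes to a real solvent is another matter. Taking this step as the case, 13.1 kcal/mol plus 1.2 kcal/mol is 14.3 kcal/mol; in the conductor-like model of acetonitrile the calculation finds 14.2 kcal/mol, a distance of 0.1 kcal/mol, inside the margin; with nothing added the gap would be 1.1 kcal/mol.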